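`C[C:10](CO)=[CH2:4].N#Cc1cccc([C:3](=[O:5])[O:6][OH:1])c1`

Both reactions use the same oxidant, `N#Cc1cccc([C:3](=[O:5])[O:6][OH:1])c1`, in which O6 is bonded to C3 and O1 carries H1, while O5 is the carbonyl oxygen on C3. The two alkenes share a terminal methylene carbon, C4, and a methyl group on the internal carbon, C10. In `C[C:10](CO)=[CH2:4]` the second group on C10 is hydroxymethyl; in `C[C:10](Cl)=[CH2:4]` it is a chlorine atom. The reaction as drawn for the first partner is `C[C:10](CO)=[CH2:4].N#Cc1cccc([C:3](=[O:5])[O:6][OH:1])c1>>C[C@@:10]1(CO)[CH2:4][O:1]1.N#Cc1cccc([C:3]([OH:5])=[O:6])c1`, and the chloro partner carries the same atom labels. C4-O1 forms and C10-O1 forms, O1-O6 breaks and O1-H1 breaks, and H1-O5 forms. The varied group sits directly on C10, an atom that gains a bond to O1.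

From these structures the forecaster reasoned that the barrier would depend chiefly on how electron-rich the alkene was. The forecaster argued that a chlorine atom on C10 would withdraw strongly and donate only weakly. It reasoned that positive charge building on C10 would then be destabilised. A hydroxyl one carbon removed from C10 should withdraw much more weakly. The free hydroxyl might also bind to the oxygens of the oxidant. The forecaster expected the hydroxymethyl member to have the lower barrier. It judged the direct effect of chlorine to be large enough for a clear gap. What follows is electronic energy at ωB97M-V/def2-TZVP on geometries from B3LYP-D3(BJ)/def2-SVP in the gas phase, with each barrier counted from the separated molecules, wherever nothing else is named. The blind forecast that the hydroxymethyl member would have the lower barrier holds: the barrier in electronic energy above the separated molecules at ωB97M-V/def2-TZVP//B3LYP-D3(BJ)/def2-SVP in the gas phase for the hydroxymethyl member, 17.0 kcal/mol, is lower than that for the chloro member, 23.2 kcal/mol. Read from one member to the other, the barrier in electronic energy above the separated molecules at ωB97M-V/def2-TZVP//B3LYP-D3(BJ)/def2-SVP in the gas phase of the hydroxymethyl member lies 6.2 kcal/mol below that of the chloro member. On the size of this difference, the blind forecast of 5.0 kcal/mol for the gap by which the hydroxymethyl member would lie below the other, both barriers taken in electronic energy above the separated molecules at ωB97M-V/def2-TZVP//B3LYP-D3(BJ)/def2-SVP in the gas phase, came out 1.2 kcal/mol too small, which counts as a hit.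

Now the transition states. By bond order is meant the Wiberg bond order in the IAO basis, by charge the IAO charge, at B3LYP-D3(BJ)/def2-SVP. The varied group stands on C10, and the opening question concerns the two bonds to O1. C10-O1 at the transition state of the hydroxymethyl member, 2.24 Å, is longer than C4-O1, 2.08 Å, and C10-O1 at the transition state of the chloro member, 2.27 Å, is longer than C4-O1, 1.96 Å. At the transition state of the chloro member, C10-O1 is less advanced than C4-O1. At the methylene end, C4-O1 at the transition state of the chloro member, 1.96 Å, is shorter than that bond at the transition state of the hydroxymethyl member, 2.08 Å. For the other reacting atoms and bonds, the two members are about the same in the C10-O1 distance, the H1-O5 distance, the O1-H1 distance, the O1-O6 distance, the charge on C4, the charge on C10, the charge on O1, the charge on H1, the charge on O6 and the charge on O5, all at the transition state.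

The hydrogen in transit comes next. H1-O5 at the transition state of the hydroxymethyl member, 1.65 Å, is longer than O1-H1, 1.01 Å, and H1-O5 at the transition state of the chloro member, 1.64 Å, is longer than O1-H1, 1.01 Å. Set against the peroxide bond, at the transition state of the hydroxymethyl member, H1-O5 is less advanced than O1-O6, and at the transition state of the chloro member, H1-O5 is less advanced than O1-O6. Set against the bond that carries the hydrogen away from O1, C4-O1 is further along than O1-H1 at the transition state of the hydroxymethyl member, and at the transition state of the chloro member, C4-O1 is further along than O1-H1. Along the path as a whole, the transition state is early in both members.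

At the far end of the step, the reaction energy in electronic energy between the separate, relaxed molecules of the two sides at ωB97M-V/def2-TZVP//B3LYP-D3(BJ)/def2-SVP in the gas phase for the hydroxymethyl member, -54.9 kcal/mol, is lower than that for the chloro member, -51.7 kcal/mol. For the same pair of saddle points, the barrier in electronic energy above the separated molecules at B3LYP-D3(BJ)/def2-SVP in the gas phase for the chloro member, 12.2 kcal/mol, is higher than that for the hydroxymethyl member, 4.7 kcal/mol.

Does the C4-O1 distance at the transition state go along with the barrier here? In this pair the lower barrier in electronic energy above the separated molecules at ωB97M-V/def2-TZVP//B3LYP-D3(BJ)/def2-SVP in the gas phase goes with the longer C4-O1 distance at the transition state.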